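Start with what the forecaster had on its desk: the structures, the bonds that change, the level and the medium. It had no energy, no length and no orbital of any kind. You get the same drawing: `CC(=O)/[CH:6]=[N+:4](\C)[CH2-:2].O=C[CH:1]=[CH2:5]>>CC(=O)[C@H:6]1[N:4](C)[CH2:2][C@H:1](C=O)[CH2:5]1`.

As drawn, from left to right, this step is a 1,3-dipolar cycloaddition of an azomethine ylide to an alkene.

Partner A is `[CH2-:2]/[N+:4](C)=[CH:6]/C(C)=O`, which bears C2, N4 and C6, and partner B is `[CH2:5]=[CH:1]C=O`, which bears C1 and C5.

What can you read off this drawing with your own eyes? N4 stands between C2, a bare methylene end, and C6, which carries the acetyl group. In partner B, C5 is the terminal carbon and C1 is the internal carbon that carries the formyl group. Two bonds form, C6-C5 and C2-C1. The product carries a five-membered ring with a methyl group on its nitrogen.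

And what can you make of the drawing if you want a barrier and a geometry from it? Follow the forecaster, step by step. It judged partner A to be strongly electron-rich and partner B to be strongly electron-poor. It reasoned that the filled orbital of partner A should meet the empty orbital of partner B. The forecaster thought the acetyl group would pull density away from C6. It reasoned that C2 would therefore be the most nucleophilic carbon, which is probably a mistake, since in an acyl-stabilised ylide that is usually the enolate-like carbon, here C6. The forecaster thought C5 would be the strongest acceptor centre on partner B. It inferred that the two strongest centres would not be matched directly and that the approach would be skewed. In such an approach C2 should lead, and C2-C1 should be the shorter of the two forming bonds. C6-C5 would lag at a longer separation. The forecaster reasoned, mistakenly, that a large gap between the frontier orbitals would keep the barrier small, when it is a small gap that does so. It concluded that the transition state should be early and that both forming bonds should be long.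

Now open the calculation. Here the level is ωB97M-V/def2-TZVP//B3LYP-D3(BJ)/def2-SVP in the gas phase, energies are told in electronic energy and a barrier is measured from the separated molecules, save where something else is named.

Begin with the two ends of the path, since you want to know what the whole step is worth. The calculation assigns it a reaction energy of -58.5 kcal/mol at ωB97M-V/def2-TZVP//B3LYP-D3(BJ)/def2-SVP in the gas phase, in electronic energy, between the separate, relaxed molecules of the two sides.

And how high is the climb? From the complex of the two partners the climb is a 1.6 kcal/mol barrier at ωB97M-V/def2-TZVP//B3LYP-D3(BJ)/def2-SVP in the gas phase, in electronic energy, above the complex of the two partners. Set against the separated molecules, the calculation records a -3.5 kcal/mol barrier at ωB97M-V/def2-TZVP//B3LYP-D3(BJ)/def2-SVP in the gas phase, in electronic energy, above the separated molecules.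

The blind forecast of 8.0 kcal/mol for the barrier in electronic energy above the separated molecules at ωB97M-V/def2-TZVP//B3LYP-D3(BJ)/def2-SVP in the gas phase came out 11.5 kcal/mol too high.

The minus sign means that the saddle point lies below the separated molecules, which first bind to a complex 5.1 kcal/mol below them.

Now go to the saddle point itself, the exo transition state, which carries a single imaginary frequency of 222i cm-1. The path runs in one stage.

What do the two forming bonds look like there? Take the acetyl end of the ring closure: the optimised structure has C6-C5 measuring 2.25 Å at the transition state, and the forecast of 2.40 Å for C6-C5 came out 0.15 Å too long, which counts as a hit.

Move across to the methylene end, where the saddle point has C2-C1 measuring 2.63 Å.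

The forecast of 2.22 Å for C2-C1 came out 0.41 Å too short. The guess that C2-C1 would lead and be the shorter of the two forming bonds did not hold.

Where do these two bonds end up? The finished ring has C6-C5 measuring 1.56 Å at the product end of the path and C2-C1 measuring 1.58 Å.

By bond order is meant the Wiberg bond order in the IAO basis, by charge the IAO charge, at B3LYP-D3(BJ)/def2-SVP.

With that settled, how far have the bonds come? The saddle point shows a C6-C5 bond order of 0.34 at the transition state and a C2-C1 bond order of 0.18. It also carries a C5-C1 bond order of 1.53 and a C2-N4 bond order of 1.46. Put the forming bonds on a scale from start to finish: C6-C5 has covered 27% of the way to its product bond order, and C2-C1 has covered 14% of the way to its product bond order.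

What does the motion across the saddle look like? C6-C5 makes up 69% of the stretching of the two forming bonds in the imaginary mode, and C2-C1 makes up 31% of the stretching of the two forming bonds in the imaginary mode.

Along the path C2-C1 lags behind C6-C5.

On average the two forming bonds stand at 21% of their change in bond order at the transition state.

The blind forecast that the transition state would be early holds: the transition state is early.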